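`COC(=O)[N-:7]/[N+:5](C)=[N:4]/C.COC[C:6]#[CH:3]>>COC[C:6]1=[CH:3][N:7](C(=O)OC)[N:5](C)[N:4]1C`

`COC(=O)[N-:7]/[N+:5](C)=[N:4]/C.C1CC1[C:6]#[CH:3]>>COC(=O)[N:7]1[N:5](C)[N:4](C)[C:6](C2CC2)=[CH:3]1`

The pair shown is made of two reactions of a single class: from left to right as drawn, a 1,3-dipolar cycloaddition of an azimine to an alkyne each time.

Both reactions start from the same azimine: N4 and N5 each carry a methyl group, N7 carries a methoxycarbonyl group, and N4 is double-bonded to N5, which bears the positive formal charge, while N7 bears the negative one. The second molecule on the left-hand side is in each case a terminal alkyne, with a hydrogen on C3 and a triple bond C6-C3. On the right-hand side stands one neutral molecule, a five-membered ring that runs N7, N5, N4, C6, C3 and back to N7. Two bonds are new on that side in both the methoxymethyl member and the cyclopropyl member: N4-C6 forms and N7-C3 forms. N4-N5 drops to a single bond, C6-C3 is a double bond there, and the formal charges on N5 and N7 are gone. The one group that is changed stands on C6: a methoxymethyl group in the methoxymethyl member, a cyclopropyl group in the cyclopropyl member. On the left-hand side it sits on the alkyne carbon C6, and on the right-hand side on the ring carbon C6, an atom whose bonds change, next to C3 and N4.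

Reaction energies are ranked with their signs, the more negative being the lower, and not ranked at 1.0 kcal/mol or less apart; the four numbers rest on the structures optimised at B3LYP-D3(BJ)/def2-SVP, on which the harmonic frequencies are computed at the same level; the reaction energies compared come from the single level B3LYP-D3(BJ)/def2-SVP, for the gas phase; for both members the reaction energy is taken between the separate, relaxed molecules of the two sides, right-hand side less left-hand side; free energy is meant at 298.15 K, with each molecule as an ideal gas at 1 atm; two molecules end as one in both reactions: translation and rotation are given up for vibration, a loss of entropy that the free energy counts and the electronic energy does not.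

In electronic energy the reaction energy of the methoxymethyl member is -67.0 kcal/mol and that of the cyclopropyl member -64.7 kcal/mol; the two differ by 2.3 kcal/mol, with the methoxymethyl member the lower.

Taken in free energy, the reaction energy is -49.2 kcal/mol in the methoxymethyl member's case and -47.0 kcal/mol in the cyclopropyl member's: the methoxymethyl member is lower in reaction energy by 2.2 kcal/mol.

Subtracting the methoxymethyl member's reaction energy from the cyclopropyl member's gives the energy of a formal exchange: the cyclopropyl member's reaction forwards, the methoxymethyl member's backwards.

Between electronic energy and free energy the shifts in reaction energy are +17.8 kcal/mol for the methoxymethyl member, +17.7 kcal/mol for the cyclopropyl member; the difference was +2.3 kcal/mol and becomes +2.2 kcal/mol: a change of 0.1 kcal/mol.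

In this class, where 570 pairs of 377 reactions are counted, one reaction energy shifts by 17.1 kcal/mol and a pair's difference by 0.7 kcal/mol (median sizes); in eight pairs out of ten the difference changes by 1.3 kcal/mol at most; a lower member can be named in electronic energy in 447 pairs: in free energy the same member is lower in 418, the other in 1, and the call is too close in 28; this pair was itself counted.

In the case of one more pair from this class, no correction is applied: the difference in electronic energy is taken over in free energy, and eight times out of ten that misses by 1.3 kcal/mol or less; of the 447 ranked pairs the ranking survives in 418; single reaction energies are shifted at least twice as much, 17.1 kcal/mol against 0.7 kcal/mol in the median; the 1.3 kcal/mol reflects how the differences scatter, not how accurate the harmonic treatment is.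

Held against that rule, this pair's difference changes by 0.1 kcal/mol, within the rule's 1.3 kcal/mol; in electronic energy as in free energy, the lower reaction energy belongs to the methoxymethyl member.

How often such an estimate holds was counted on some computed cases of the class; for further cases it may hold less often.

On the same geometries the more reliable ωB97M-V/def2-TZVP gives electronic reaction energies of -64.3 kcal/mol for the methoxymethyl member and -63.6 kcal/mol for the cyclopropyl member. By those values the two reaction energies are too close to rank. In free energy, by the same corrections as above, they become -46.5 kcal/mol for the methoxymethyl member and -45.9 kcal/mol for the cyclopropyl member, so there the two reaction energies are too close to rank.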